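`C[C:6]#[N+:9][S-:4].CO/[CH:1]=[CH:3]/C=O>>CO[C@H:1]1[C:6](C)=[N:9][S:4][C@@H:3]1C=O`

`N#CC[C:6]#[N+:9][S-:4].CO/[CH:1]=[CH:3]/C=O>>CO[C@@H:1]1[C:6](CC#N)=[N:9][S:4][C@H:3]1C=O`

Each of the two reactions drawn here, read from left to right, is a 1,3-dipolar cycloaddition of a nitrile sulfide to an alkene.

Both reactions use the same alkene, a three-carbon chain with a methoxy group on C1 and an aldehyde group on C3, and C1-C3 is its double bond. Both also use the same nitrile sulfide core: a chain of three atoms, C6, N9 and S4, with C6-N9 drawn as a triple bond, a formal plus charge on N9 and a formal minus charge on S4. The two ends of that chain, C6 and S4, are the atoms that join the alkene. Two new bonds form in each reaction: C6-C1 and S4-C3. C1-C3 drops to a single bond, and C6-N9 is drawn as a double bond in the product. No bond is drawn as breaking.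

The one group that is changed sits on C6: the methyl member carries a methyl group there, and the cyanomethyl member carries a cyanomethyl group, a methylene with a cyano group on it. C6 is itself an atom that gains a bond, and the changed group stands directly on it. In the cyanomethyl member the cyano group stands one carbon away from C6.

Each product is a five-membered ring of three carbons, one nitrogen and one sulfur. Around the ring run C1, C6, N9, S4 and C3, with the methoxy group on C1, the aldehyde group on C3 and the varied group on C6.

The geometries come from B3LYP-D3(BJ)/def2-SVP for both levels; two barriers that lie 1.0 kcal/mol or less apart count as too close to call; for either member a barrier is the height above the separated molecules; the barriers are given in electronic energy, in the gas phase.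

At B3LYP/def2-SVP the barrier is 15.1 kcal/mol for the methyl member and 12.1 kcal/mol for the cyanomethyl member; between the two lies a gap of 3.0 kcal/mol, the cyanomethyl member being the lower.

At B3LYP-D3(BJ)/def2-SVP the calculation gives 5.8 kcal/mol for the methyl member and 2.4 kcal/mol for the cyanomethyl member; the cyanomethyl member's is the lower by 3.4 kcal/mol.

The barriers move by -9.3 kcal/mol for the methyl member and by -9.7 kcal/mol for the cyanomethyl member between B3LYP/def2-SVP and B3LYP-D3(BJ)/def2-SVP; the cyanomethyl member's barrier less the methyl member's makes a gap of -3.0 kcal/mol before the change and of -3.4 kcal/mol after, a move of 0.4 kcal/mol.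

For the 522 pairs counted in this class, which 364 reactions make up, the median size of a barrier's move is 9.3 kcal/mol, that of a gap's move 0.6 kcal/mol; 1.8 kcal/mol or less is the move of eight gaps in ten; counted over the 317 pairs whose gap is called at B3LYP/def2-SVP: the same order at B3LYP-D3(BJ)/def2-SVP in 227, the other order in 8, too close to call in 82; the count takes in this pair too.

If a further pair of this class is in question, carry the gap over from B3LYP/def2-SVP to B3LYP-D3(BJ)/def2-SVP unchanged and allow 1.8 kcal/mol, which covers eight cases of ten; against a gap's 0.6 kcal/mol, a barrier's own median move is 9.3 kcal/mol: twice as much or more; what is counted is what the change of level does to a pair's gap, not the error of either level.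

Worked on this pair: a move of 0.4 kcal/mol, within the allowance of 1.8 kcal/mol; and the order stands: the lower barrier is the cyanomethyl member's at B3LYP/def2-SVP and at B3LYP-D3(BJ)/def2-SVP.

How often such an estimate holds was counted on some computed cases of the class; for further cases it may hold less often.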